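The forecaster had before it only the drawn structures, the list of bonds that change, and the method and medium of the calculation; no computed length, bond order or energy was available to it. The reactant is the five-membered lactone `[O:2]=[C:8]1[O:7]C[C:1](O)=[C:9]1O`, and the product is `[O:2]=[C:8]=[C:9](O)[C@@:1]1(O)C[O:7]1`, in which a three-membered ring containing O7 sits beside a ketene unit. In labelled form the step reads `O[C:9]1=[C:1](O)C[O:7][C:8]1=[O:2]>>O[C:9](=[C:8]=[O:2])[C@@:1]1(O)C[O:7]1`. Read off the drawings, C8-O7 breaks and C1-O7 forms. The ring oxygen O7 thereby moves from the acyl carbon C8 to the enol carbon C1, across the bridging carbon C9. The drawn double bond C9-C1 drops to a single bond, and C8-C9 rises to a double bond. The reacting atoms C1, C9, C8 and O7 make up a ring of four atoms at the transition state, and nothing outside the molecule takes part.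

From these structures the forecaster reasoned that the product would be costly. It reasoned that a three-membered ring and a reactive cumulene should both lie well above the lactone. The forecaster argued that the two hydroxyl groups would offer no relief. The forecaster concluded that the saddle point should therefore look like the product, with the new bond to C1 expected to be fairly developed and the old bond to C8 expected to be substantially opened. For the forming bond it expected a length beyond that of a finished ring bond but within a mere contact. For the breaking bond it expected a length beyond that of a normal ester linkage. On the height of the barrier, the forecaster thought that the four-centre path would offer poor orbital overlap, and it reasoned that the cost of the product would be paid largely at the saddle point.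

The geometry comes before the energies. At the reactant end the calculation gives a C8-O7 distance of 1.37 Å at the reactant end of the path. At the saddle point it finds lengths of 1.82 Å for C1-O7 and 2.07 Å for C8-O7 at the transition state, and the new bond ends as a C1-O7 distance of 1.40 Å at the product end of the path. Lengths alone do not tell how much of each bond remains, and for that a convention is needed: by bond order is meant the Wiberg bond order in the IAO basis, by charge the IAO charge, at B3LYP-D3(BJ)/def2-SVP. On that measure the calculation gives a bond order of 0.47 for C1-O7 at the transition state and a bond order of 0.28 for C8-O7. Expressed as progress, C1-O7 has made 48% of its change in bond order, whereas C8-O7 has made 74% of its change in bond order. As for the sequence, along the path C8-O7 changes before C1-O7, and the path has a single stage. The carbon framework responds as well, the calculation giving a bond order of 1.09 for C9-C1 at the transition state and a bond order of 1.46 for C8-C9. The migrating oxygen appears as O7 with a charge of -0.34 e at the reactant end of the path and then as O7 with a charge of -0.49 e at the transition state.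

The question of cost remains, and here a second convention applies: energies are given in electronic energy at M06-2X/def2-TZVP//B3LYP-D3(BJ)/def2-SVP in the gas phase, unless something else is named, and a barrier is counted from the minimum at the reactant end of the path. For the climb, the calculation gives a barrier of 79.3 kcal/mol in electronic energy above the minimum at the reactant end of the path at M06-2X/def2-TZVP//B3LYP-D3(BJ)/def2-SVP in the gas phase. Across the whole step it gives a reaction energy of 56.1 kcal/mol in electronic energy between the minima at the two ends of the path at M06-2X/def2-TZVP//B3LYP-D3(BJ)/def2-SVP in the gas phase. How much this depends on the functional can be stated for three methods: the same saddle point gives a barrier in electronic energy above the minimum at the reactant end of the path in the gas phase of 74.6 kcal/mol at B3LYP-D3(BJ)/def2-SVP, 75.8 kcal/mol at ωB97M-V/def2-TZVP and 79.3 kcal/mol at M06-2X/def2-TZVP.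

The verdicts can now be taken item by item. On the forming bond, the blind forecast of 1.80 Å for C1-O7 at the transition state came out 0.02 Å too short, which counts as a hit. On the breaking bond, the forecast of 2.00 Å for C8-O7 came out 0.07 Å too short, which counts as a hit. On the character of the saddle point, the blind forecast that the transition state would be late holds: this is a late transition state. On the energy, the blind forecast of 52.0 kcal/mol for the barrier in electronic energy above the minimum at the reactant end of the path at M06-2X/def2-TZVP//B3LYP-D3(BJ)/def2-SVP in the gas phase came out 27.3 kcal/mol too low.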